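`C[C:7]1=[C:3](c2ccccc2F)[C@H:5]2CC[C@@H:9]1[C:2]2=[O:8]`

C5-C2 and C9-C2 are the two bonds to break in `C[C:7]1=[C:3](c2ccccc2F)[C@H:5]2CC[C@@H:9]1[C:2]2=[O:8]>>C[C:7]1=[CH:9]CC[CH:5]=[C:3]1c1ccccc1F.[C-:2]#[O+:8]`, and none forms between atoms that start out unbonded. The step drawn here, read from left to right, is a cheletropic loss of carbon monoxide from a cyclic ketone to a diene. The reactant is a bridged bicyclic ketone: a six-membered carbon ring spanned by a one-carbon carbonyl bridge. C2 is that bridge carbon, double-bonded to O8 and single-bonded to C5 and C9, the two bridgehead carbons. Each bridgehead carries one hydrogen. C5 and C9 are linked on one side by two methylene groups, and on the other by C3 and C7, which share the double bond of the ring. C3, next to C5, bears a fluorophenyl group with its fluorine ortho to the bond to C3. C7, next to C9, bears a methyl group. The organic product is a cyclohexadiene, with all six ring carbons of the ketone in its ring. In that diene C5-C3 and C7-C9 each rise to a double bond, and C3-C7 drops to a single bond. C5 and C9, the two carbons that lose C2, are the termini of the diene, and C3 and C7 are its inner pair, with the fluorophenyl and methyl groups on those inner positions. The other product is carbon monoxide: C2-O8, double in the ketone, is drawn triple there, with a formal minus charge on C2 and a formal plus charge on O8. The structures are the gas-phase ones throughout, and a solvent model is laid on them in single-point calculations; every barrier here is an electronic energy at B3LYP-D3(BJ)/def2-SVP; a barrier is counted from the reactant at its lowest located minimum. In a conductor-like polarizable continuum model of acetonitrile this step's barrier is 38.4 kcal/mol; in the SMD (solvation model based on density) continuum model of acetonitrile it is 39.4 kcal/mol; that makes a shift of +1.0 kcal/mol. Taking the 453 counted steps of the class together, the shifts centre on a median of +1.3 kcal/mol, with eight of ten inside +1.0 kcal/mol to +2.1 kcal/mol; this step is one of the counted; it lies at the lower edge of that span. If a further step of this class is in question, the barrier in the SMD model of acetonitrile is estimated as the one in the conductor-like model of acetonitrile plus 1.3 kcal/mol; the margin on that is 0.8 kcal/mol, the farthest that the span runs from its median; such a margin leaves each model's own error aside; more than half of the median shift is margin here (0.8 kcal/mol of 1.3 kcal/mol): the direction carries to a further step, the size much less so. Carried out on this step, the rule gives 38.4 kcal/mol plus 1.3 kcal/mol, that is 39.7 kcal/mol; the barrier computed in the SMD model of acetonitrile is 39.4 kcal/mol, and that leaves 0.3 kcal/mol, inside the margin; without the 1.3 kcal/mol of the rule the gap is 1.0 kcal/mol.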